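`C[C:6]1=[CH:8][CH2:3][S:2](=O)(=O)[CH2:7][CH:5]=[C:9]1c1ccco1`

The bonds that have to be broken are C3-S2 and C7-S2, both to the same sulfur atom, and the drawing marks no pair of separate atoms to be joined: `C[C:6]1=[CH:8][CH2:3][S:2](=O)(=O)[CH2:7][CH:5]=[C:9]1c1ccco1>>C/[C:6]([CH:8]=[CH2:3])=[C:9](\c1ccco1)[CH:5]=[CH2:7].O=[S:2]=O`. As drawn, from left to right, this step is a cheletropic loss of sulfur dioxide from a 2,7-dihydrothiepine 1,1-dioxide to a hexa-1,3,5-triene whose middle double bond is cis along the chain. In the triene that forms, the chain runs cis through the middle double bond, so the two other groups on that bond, one of them a methyl group, stand cis to each other; whether the bond is labelled E or Z depends only on the priority ranks of its groups.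

The reactant is one neutral molecule built on a seven-membered ring of six carbons and one sulfur. S2 is a sulfonyl centre: it carries two oxygens, each drawn with a double bond, and its ring neighbours are the methylene carbons C3 and C7. C3 is joined to C8, which carries one hydrogen and is doubly bonded to C6, and C6 carries a methyl group. On the other side of the sulfur, C7 is joined to C5, which carries one hydrogen and is doubly bonded to C9. C9 carries a furan ring, attached through the furan carbon next to the furan oxygen. C6 and C9 are joined by a single bond.

As drawn, C3-C8 rises to a double bond, and C5-C7 rises to a double bond. C6-C9 also rises to a double bond, whereas C8-C6 drops to a single bond and C9-C5 drops to a single bond. S2 leaves with its two oxygens as sulfur dioxide. What is new in the triene is an open chain with methylene termini at C3 and C7 and the double bond C6-C9 at its middle.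

One level throughout, B3LYP-D3(BJ)/def2-SVP, geometries and harmonic frequencies included; 298.15 K, an ideal gas at 1 atm; in this class one molecule passes through the saddle point; each barrier is taken from the reactant at its lowest located minimum. Zero-point energy, thermal enthalpy and entropy all change on the way up; the first two changes, and minus the temperature times the third, make the electronic barrier a free energy of activation. In free energy the barrier of this step reads 17.8 kcal/mol, in electronic energy 21.7 kcal/mol: they differ by the correction, -3.9 kcal/mol. A lone molecule gives up neither its translation nor much of its rotation on the way up, so the entropy term stays small: -1.7 kcal/mol. Over 109 counted steps of the class: a median correction of -4.0 kcal/mol, -4.7 kcal/mol to -3.1 kcal/mol for four in five; this step's correction lies inside that range. To estimate a further step of this class, take 4.0 kcal/mol off its electronic barrier and expect to be within 0.9 kcal/mol, as for at least four in five counted steps. What the median correction gives here, 17.7 kcal/mol, misses the computed 17.8 kcal/mol by 0.1 kcal/mol: inside the margin. B3LYP-D3(BJ)/def2-SVP puts this step's electronic barrier too low: on the same geometries ωB97M-V/def2-TZVP gives 39.5 kcal/mol.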